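`C=C[N:6]=[N+:3]=[N-:4].CCC(=O)/[CH:5]=[CH:8]\C>>C=C[N:6]1[N:3]=[N:4][C@H:8](C)[C@@H:5]1C(=O)CC`

`C[N:6]=[N+:3]=[N-:4].CCC(=O)/[CH:5]=[CH:8]\C>>CCC(=O)[C@H:5]1[N:6](C)[N:3]=[N:4][C@H:8]1C`

The pair shown is made of two reactions of a single class: from left to right as drawn, a 1,3-dipolar cycloaddition of an azide to an alkene each time.

The vinyl member and the methyl member have the same alkene on the left-hand side, `C/[CH:8]=[CH:5]\C(=O)CC`: an open-chain ketone in which C5 of the C5-C8 double bond bears the carbonyl group, with its ethyl group, and C8 bears a methyl group. The other molecule on that side is an azide, `C=C[N:6]=[N+:3]=[N-:4]` in the vinyl member and `C[N:6]=[N+:3]=[N-:4]` in the methyl member. Its three nitrogen atoms form the chain N6, N3, N4, with a positive formal charge on N3 and a negative one on N4. The right-hand side holds a single molecule, `C=C[N:6]1[N:3]=[N:4][C@H:8](C)[C@@H:5]1C(=O)CC` in the vinyl member and `CCC(=O)[C@@H:5]1[C@H:8](C)[N:4]=[N:3][N:6]1C` in the methyl member, each with a five-membered ring of N6, N3, N4, C8 and C5. This ring has two bonds that the left-hand side lacks: N6-C5 forms, and N4-C8 forms. C5-C8 drops to a single bond, N6-N3 drops to a single bond, and the formal charges on N3 and N4 are gone. The one group that is changed is the group on N6: vinyl in the vinyl member, methyl in the methyl member. It stands directly on N6 on each side, at the azide chain's end on the left and on a ring atom on the right, and N6 is an atom whose bonds change.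

Either member's reaction energy is a difference between the separate, relaxed molecules of the two sides: right-hand side less left-hand side; reactants and products keep the structures optimised at B3LYP-D3(BJ)/def2-SVP, where their harmonic frequencies are computed as well; the four reaction energies are computed at B3LYP-D3(BJ)/def2-SVP for the gas phase; two reaction energies within 1.0 kcal/mol of each other are too close to call; otherwise the more negative one is named as the lower; free energy is meant at 298.15 K, with each molecule as an ideal gas at 1 atm; both reactions join two molecules into one; the entropy lost with the free motion of two molecules enters only the free energy, with a plus sign.

Taken in electronic energy, the reaction energy is -28.9 kcal/mol in the vinyl member's case and -25.6 kcal/mol in the methyl member's; the two differ by 3.3 kcal/mol, with the vinyl member the lower.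

In free energy the reaction energy of the vinyl member is -10.9 kcal/mol and that of the methyl member -8.0 kcal/mol, so that the vinyl member lies 2.9 kcal/mol lower.

The difference, the methyl member's reaction energy less the vinyl member's, is what a formal exchange would cost or give: the methyl member's reaction forwards together with the vinyl member's backwards.

Between electronic energy and free energy the shifts in reaction energy are +18.0 kcal/mol for the vinyl member, +17.6 kcal/mol for the methyl member; with its sign, the difference is +3.3 kcal/mol before and +2.9 kcal/mol after the change, 0.4 kcal/mol apart.

Within the class (490 counted pairs from 505 reactions), the median shift of a reaction energy is 17.6 kcal/mol in size, the median change of a difference 0.4 kcal/mol; eight in ten differences change by 0.7 kcal/mol or less; a lower member can be named in electronic energy in 350 pairs: in free energy the same member is lower in 320, the other in 1, and the call is too close in 29; this pair is part of that count.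

Given a further pair from this class, the difference in electronic energy serves as the estimate in free energy, to within 0.7 kcal/mol eight times out of ten; the lower member stays the lower in 320 of 350 pairs that can be ranked; single reaction energies are shifted at least twice as much, 17.6 kcal/mol against 0.4 kcal/mol in the median; agreement between the two settings is counted; the accuracy of the harmonic treatment is a separate matter.

This pair: a change of 0.4 kcal/mol in the difference, within the 0.7 kcal/mol that covers eight pairs in ten; the vinyl member stays the lower member, in electronic energy and in free energy.

How often such an estimate holds was counted on some computed cases of the class; for further cases it may hold less often.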